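`C[C:4]#[N+:2][CH-:3][C:9](Cl)=[CH2:1]>>C[C:4]1=[N:2][CH:3]=[C:9](Cl)[CH2:1]1`

`C[C:4]#[N+:2][CH-:3][C:9](Oc1ccccc1)=[CH2:1]>>C[C:4]1=[N:2][CH:3]=[C:9](Oc2ccccc2)[CH2:1]1`

The pair shown is made of two reactions of a single class: each time, from left to right as drawn, a 1,5-electrocyclisation of a C-vinyl nitrile ylide.

Same in the chloro member and the phenoxy member: an open chain of five atoms, C4, N2, C3, C9, C1, with a methyl group on C4 and a methylene end at C1. On the left-hand side each member is one open-chain molecule: C4 is triple-bonded to N2, which carries a formal plus charge; C3 carries a formal minus charge; C9 is double-bonded to C1. On the right-hand side each member is one neutral molecule with a five-membered ring of C4, N2, C3, C9 and C1. The bond C4-C1 forms and closes that ring; it is the one bond the right-hand side has that the left-hand side lacks. C3-C9 rises to a double bond. C9-C1 drops to a single bond. C4-N2 is drawn as a double bond on the right-hand side. No bond is gone: each pair of atoms joined on the left-hand side is still joined on the right-hand side. The one group that is changed is the group on C9: a chlorine atom in the chloro member, a phenoxy group, bound through its oxygen, in the phenoxy member. It sits on C9 on both sides, on an atom whose bonds change, and next to C1, one end of the new bond.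

A difference of 1.0 kcal/mol or less is too close to call; above that, the lower reaction energy is the more negative or less positive one; what is compared throughout is the electronic reaction energy in the gas phase; both reaction energies are defined alike: the difference between the reactant and the product, each at its lowest located minimum, with the left-hand side subtracted; the same structures, those optimised at B3LYP-D3(BJ)/def2-SVP, are used at both levels.

At B3LYP-D3(BJ)/def2-SVP the chloro member shows a reaction energy of -39.7 kcal/mol, the phenoxy member one of -38.9 kcal/mol; with a difference of 0.8 kcal/mol no lower member is named.

At B3LYP-D3(BJ)/def2-TZVP the reaction energy of the chloro member is -39.1 kcal/mol and that of the phenoxy member -37.5 kcal/mol: a difference of 1.6 kcal/mol, and the chloro member lies lower.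

The difference, the phenoxy member's reaction energy less the chloro member's, is what a formal exchange would cost or give: the phenoxy member's reaction forwards together with the chloro member's backwards.

As the level changes, the chloro member's reaction energy shifts by +0.6 kcal/mol, the phenoxy member's by +1.4 kcal/mol; the difference between the two changes by 0.8 kcal/mol, from +0.8 kcal/mol to +1.6 kcal/mol.

From 108 reactions of this class 121 pairs were formed and counted: a reaction energy shifts by 1.3 kcal/mol in the median, a difference by 0.2 kcal/mol (sizes only); eight in ten differences change by 0.6 kcal/mol at most; for the 82 pairs that can be ranked at B3LYP-D3(BJ)/def2-SVP, the ranking at B3LYP-D3(BJ)/def2-TZVP is the same in 80, reversed in none and too close to call in 2; this pair is one of the pairs counted for the class.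

For one more pair from the class, the difference at B3LYP-D3(BJ)/def2-SVP is kept as the estimate at B3LYP-D3(BJ)/def2-TZVP, with 0.6 kcal/mol either way covering eight cases out of ten; of the 82 ranked pairs the ranking survives in 80; for a single reaction energy the median shift is 1.3 kcal/mol: at least twice a difference's 0.2 kcal/mol; whether either level is right in itself, these counts do not say.

This pair: a change of 0.8 kcal/mol in the difference, outside the 0.6 kcal/mol that covers eight pairs in ten; and a ranking is possible at B3LYP-D3(BJ)/def2-TZVP (the chloro member lower) but not at B3LYP-D3(BJ)/def2-SVP.

How often such an estimate holds was counted on some computed cases of the class; for further cases it may hold less often.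

B3LYP-D3(BJ)/def2-TZVP puts the reaction energies too high: on the same geometries ωB97M-V/def2-TZVP gives -49.3 kcal/mol for the chloro member and -47.1 kcal/mol for the phenoxy member.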